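Notes to self on `N[CH:6]=[O:2].O=[C:3]1O[CH2:5]1>>N[CH:6]1[O:2][C:3](=O)O[CH2:5]1`. Start from what is drawn. In `N[CH:6]=[O:2]` the carbon C6 carries an amino group, a hydrogen and the double bond to O2. In `O=[C:3]1O[CH2:5]1` a three-membered ring holds C3, C5 and one oxygen; C3 bears an exocyclic carbonyl oxygen and C5 is a methylene. The product `N[CH:6]1[O:2][C:3](=O)O[CH2:5]1` is a five-membered ring in which C3 sits between two ring oxygens and keeps its carbonyl oxygen, while C6 still carries the amino group.

The bookkeeping of bonds reads like this. C6-C5 forms. C3-O2 forms. C5-C3 breaks. C6-O2 drops to a single bond. In the product ring the two atoms C6 and O2 stand between C5 and C3.

What would one expect from the drawings alone? The forecaster mistook C5-C3 for the weak point of the small ring, which in an α-lactone like this is the bond from C5 to the ring oxygen, and it reasoned that stretching C5-C3 would leave a methylene end at C5 supported by the neighbouring ring oxygen. The forecaster expected the stretching of C5-C3 to run ahead of any bonding to the amide, so that C5-C3 would change before C6-C5. The forecaster thought that only an opened ring would let O2 find C3 and let C5 close onto C6. With opening in one part and closure in the next, it expected two stages over one barrier, with the saddle point expected to be central. The forecaster argued that a carbon-carbon bond breaking without much new bonding in return should be costly, and its estimate of the barrier was expected to follow from that cost.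

Now along the computed path. Conventions: bond orders are Wiberg bond orders in the IAO basis and charges are IAO charges, and what follows is electronic energy at B3LYP-D3(BJ)/def2-SVP in the gas phase wherever nothing else is named, with each barrier counted from the complex of the two partners.

Where is the top, and what do the three bonds look like there? At the saddle point the reacting atoms form a ring of four atoms, C6, O2, C3 and C5. 37% into the stretch of the path in which the bonds change, the electronic energy at B3LYP-D3(BJ)/def2-SVP in the gas phase stands at 56.7 kcal/mol above the complex of the two partners; C6-C5 is 2.39 Å long (bond order 0.21), C3-O2 is 1.55 Å long (0.65), C5-C3 is 1.74 Å long (0.49). The guess that the stretching of C5-C3 would run ahead of any bonding to the amide does not hold: here C3-O2 is already further formed than C5-C3 is broken. For the height, the geometry's own method yields a barrier of 56.7 kcal/mol in electronic energy above the complex of the two partners at B3LYP-D3(BJ)/def2-SVP in the gas phase. A single-point check returns a barrier of 56.5 kcal/mol in electronic energy above the complex of the two partners at ωB97M-V/def2-TZVP//B3LYP-D3(BJ)/def2-SVP in the gas phase. On the height: the blind forecast of 35.0 kcal/mol for the barrier in electronic energy above the complex of the two partners at B3LYP-D3(BJ)/def2-SVP in the gas phase was 21.7 kcal/mol too low. The blind forecast that the transition state would be central holds: judged by how far the bond changes have come, the transition state is central.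

Next thing to look at is the product end of the stretch, in particular the length of the new carbon-carbon bond and what remains between C5 and C3. 99% into the stretch of the path in which the bonds change, the electronic energy at B3LYP-D3(BJ)/def2-SVP in the gas phase stands at 6.2 kcal/mol above the complex of the two partners; C6-C5 is 1.62 Å long (bond order 0.91), C3-O2 is 1.37 Å long (0.97), C5-C3 is 2.09 Å long (0.02).

Which of the two new bonds goes when? In the calculation, along the path C3-O2 changes before C6-C5. Regarding the breaking bond against the new carbon-carbon bond, the blind forecast that C5-C3 would change before C6-C5 along the path has the numbers leaning in its favour: they put C5-C3 ahead, though not by enough on every measure for a firm call. As to the shape of the path, the forecast that the path would run in two stages does not hold: the path runs in one stage.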